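`Cl[c:1]1o[cH:2][cH:7][cH:6]1.CC(=O)/[CH:8]=[CH:9]/Cl>>CC(=O)[C@@H:8]1[C@:1]2(Cl)O[C@@H:2]([CH:7]=[CH:6]2)[C@H:9]1Cl`

`CC[c:1]1o[cH:2][cH:7][cH:6]1.CC(=O)/[CH:8]=[CH:9]/Cl>>CC[C@:1]12O[C@H:2]([CH:7]=[CH:6]1)[C@H:9](Cl)[C@H:8]2C(C)=O`

The two reactions drawn here belong to one class: read from left to right, each is a Diels-Alder reaction.

In the chloro member and the ethyl member alike, the dienophile is the same molecule, an enone whose double bond C8-C9 carries an acetyl group on C8 and a chlorine atom on C9. The diene in each is a furan ring, in which the ring oxygen stands between C1 and C2 and the ring carbons run C1, C6, C7, C2. Two bonds form, C1-C8 and C2-C9, and no bond of the drawing breaks. C1-C6 and C7-C2 drop to single bonds, C8-C9 drops to a single bond, and C6-C7 rises to a double bond. The one group that is changed stands on C1, a ring carbon bonded to the oxygen and one of the two furan carbons at which a new bond forms: the chloro member has a chlorine atom there, the ethyl member an ethyl group. C2, the other carbon bonded to the oxygen, carries a hydrogen atom in each. Each product is a bicycle: a ring of six carbons, C1, C8, C9, C2, C7 and C6, bridged by the oxygen between C1 and C2. The changed group stands on the bridgehead C1, with the acetyl-bearing C8 next to it.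

The energies in both media rest on the geometries optimised in the gas phase; no lower barrier is named where the two lie within 1.0 kcal/mol; the numbers compared are electronic energies at B3LYP-D3(BJ)/def2-SVP; the two barriers have one kind of zero: the separated molecules.

In the gas phase the calculation gives 15.2 kcal/mol for the chloro member and 13.7 kcal/mol for the ethyl member, a gap of 1.5 kcal/mol with the ethyl member as the lower.

The chloro member's barrier stands at 14.2 kcal/mol and the ethyl member's at 12.2 kcal/mol in a conductor-like polarizable continuum model of acetonitrile, a gap of 2.0 kcal/mol with the ethyl member as the lower.

The change from the gas phase to the conductor-like model of acetonitrile moves the chloro member's barrier by -1.0 kcal/mol and the ethyl member's by -1.5 kcal/mol: the gap (the ethyl member's barrier less the chloro member's) goes from -1.5 kcal/mol to -2.0 kcal/mol and so moves by 0.5 kcal/mol.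

Across 3,459 counted pairs of 3,704 reactions in this class, the median size of a barrier's move is 0.8 kcal/mol, that of a gap's move 0.4 kcal/mol; 1.0 kcal/mol or less holds for eight of ten gaps; counted over the 2,014 pairs whose gap is called in the gas phase: the same order in the conductor-like model of acetonitrile in 1,714, the other order in 3, too close to call in 297; this pair is among those counted.

As for a further pair of this class, the gap in the conductor-like model of acetonitrile is usually found within 1.0 kcal/mol of the gap in the gas phase; a barrier by itself moves by 0.8 kcal/mol in the median, at least twice as far as a gap (0.4 kcal/mol); the 1.0 kcal/mol comes from the spread of the gaps' moves and holds nothing of the error of the continuum model.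

Worked on this pair: a move of 0.5 kcal/mol, within the 1.0 kcal/mol that eight of ten keep; and the order stands: the lower barrier is the ethyl member's in the gas phase and in the conductor-like model of acetonitrile.

How often such an estimate holds was counted on some computed cases of the class; for further cases it may hold less often.

Each member's transition state is the exo one; the endo paths are not compared here.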